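`C[C:7]#[N+:2][O-:4].CS[CH:3]=[CH2:9]`

The question is what a methyl group in place of the hydrogen on C7 does to the barrier of this nitrile oxide cycloaddition, `C[C:7]#[N+:2][O-:4].CS[CH:3]=[CH2:9]>>CS[C@@H:3]1[C:7](C)=[N:2][O:4][CH2:9]1`.

As drawn, C7 is the carbon end of the dipole, triple-bonded to N2, and N2 carries O4. In the methyl member C7 bears a methyl group, and the hydrogen member starts from `[CH:7]#[N+:2][O-:4]`, where C7 bears a hydrogen. The partner in both reactions is `[CH2:9]=[CH:3]SC`: C3 bears the methylthio group and C9 is a methylene end. C7-C3 forms and O4-C9 forms, while C3-C9 drops to a single bond and C7-N2 drops to a double bond. The product ring holds five atoms: C3, C7, N2, O4 and C9. The varied group stands directly on an atom that gains a new bond; everything else in the two reactions is identical.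

The forecaster thought the methyl group on C7 would act as a weak donor. The forecaster argued that the thioether would make the filled orbital of the alkene and the empty orbital of the dipole the main pair. It reasoned that a donor on the dipole would weaken that interaction. The forecaster also expected the methyl group on C7 and the methylthio group on C3 to approach one another in the transition state. Bending the dipole at C7 should cost more with a methyl group there than with a hydrogen. The forecaster concluded that the hydrogen member would reach its transition state more easily, and it guessed a gap in that member's favour.

What follows is electronic energy at ωB97M-V/def2-TZVP on geometries from B3LYP-D3(BJ)/def2-SVP in the gas phase wherever nothing else is named, with each barrier counted from the separated molecules. On the order of the two barriers, the blind forecast that the hydrogen member would have the lower barrier does not hold: the barrier in electronic energy above the separated molecules at ωB97M-V/def2-TZVP//B3LYP-D3(BJ)/def2-SVP in the gas phase for the methyl member, 16.4 kcal/mol, is lower than that for the hydrogen member, 17.9 kcal/mol. The blind forecast of 2.0 kcal/mol for the gap by which the hydrogen member would lie below the other, both barriers taken in electronic energy above the separated molecules at ωB97M-V/def2-TZVP//B3LYP-D3(BJ)/def2-SVP in the gas phase, came out 3.5 kcal/mol too large. In the calculation, the barrier in electronic energy above the separated molecules at ωB97M-V/def2-TZVP//B3LYP-D3(BJ)/def2-SVP in the gas phase of the methyl member lies 1.5 kcal/mol below that of the hydrogen member.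

What do the two transition states look like? By bond order is meant the Wiberg bond order in the IAO basis, by charge the IAO charge, at B3LYP-D3(BJ)/def2-SVP. In the optimised structures, the transition state is early in both members. The varied group stands on C7. The bond to ask about next is C7-C3, and then O4-C9 at the other end of the dipole. How far has each of them come, and what charge sits on the atoms around them? The two members are about the same in the share of its change in bond order that C7-C3 has made, the share of its change in bond order that O4-C9 has made, the charge on O4, the charge on C3 and the charge on C9, all at the transition state.

One reacting atom is left, the carbon that carries the varied group. At that atom, the charge on C7 at the transition state of the methyl member, 0.05 e, is more positive than that at the transition state of the hydrogen member, -0.14 e.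

The step ends at the five-membered ring in both reactions, and the reaction energy in electronic energy between the separate, relaxed molecules of the two sides at ωB97M-V/def2-TZVP//B3LYP-D3(BJ)/def2-SVP in the gas phase for the hydrogen member, -47.0 kcal/mol, and that for the methyl member, -47.3 kcal/mol, are about the same.

Last comes the pair of barriers at the level of the geometries, where the barrier in electronic energy above the separated molecules at B3LYP-D3(BJ)/def2-SVP in the gas phase for the methyl member, 11.7 kcal/mol, is lower than that for the hydrogen member, 13.4 kcal/mol.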